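The groups around the reacting atoms can be read straight off the drawing of the reaction: `C[C:8](=[O:10])[C:2](c1cccnc1)=[C:3]=[O:4].C[C:1]#[C:7]C>>C[c:8]1[o:10][c:1](C)[c:7](C)[c:3](=[O:4])[c:2]1-c1cccnc1`. The left-hand molecule carries an acetyl group and a pyridine ring on the same carbon, C2. That carbon is also double-bonded to C3, and C3 is double-bonded to O4, which makes up the ketene unit. C8 is the carbonyl carbon of the acetyl group: it holds O10 and a methyl group, and it is bonded to C2. The pyridine ring is attached to C2 through one of its carbons, and a single ring carbon stands between that point of attachment and the ring nitrogen. In the right-hand molecule, C1 and C7 are joined by a triple bond, and each of them bears one methyl group. As drawn, from left to right, this step is a [4+2] cycloaddition of an alpha-oxoketene with an alkyne to a 4H-pyran-4-one.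

Two bonds form between the two molecules. O10, the oxygen of the acetyl group, bonds to C1, and O10-C1 is a new bond. C3, the central carbon of the ketene unit, bonds to C7, and C3-C7 is the other new bond. The drawing shows no bond breaking outright. The remaining changes are changes of bond order along the chain of atoms. O10-C8 drops to a single bond, C8-C2 rises to a double bond, C2-C3 drops to a single bond, and C1-C7 drops to a double bond. O4 stays on C3 as the carbonyl oxygen of the product.

Walking round the product, the ring runs from O10 to C1, C7, C3, C2 and C8 and back to O10, which makes six ring atoms: five carbons and one oxygen. Every group stays on its own carbon. C1, C7 and C8 each hold a methyl group, and C2 holds the pyridine ring. The ring oxygen O10 therefore has a methyl-bearing carbon on each side. The carbonyl carbon C3 has C7 with its methyl group on one side and C2 with its pyridine ring on the other.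

At B3LYP-D3(BJ)/def2-SVP in the gas phase: electronic energies, counted from the complex of the two partners; a bond's progress is the share made of its change in Wiberg bond order between the path's two ends. 21.5 kcal/mol up to the saddle point, -56.5 kcal/mol from end to end of the path. The saddle point has O10-C1 at 2.42 Å (bond order 0.09) and C3-C7 at 1.85 Å (bond order 0.48). 27%: so far, on the mean, the two forming bonds have come at the saddle point; over 102 steps of the class, computed alike, the median is 24%, and the middle eight tenths run from 15% to 27%: this step lies at the upper edge of that span, within a point of its end. Halved at the median of their reaction energies, -58.8 kcal/mol, these steps show a median of 21% at the saddle points of the more downhill half and of 26% in the other half: in this class the bonds have come less far at the saddle points of the more downhill steps; this step is of the less downhill half. From class to class: of the 116 classes computed alike, the third whose median reaction energies are the most downhill (-107.7 kcal/mol to -31.9 kcal/mol) has its classes' saddle points at a median of 27%, the middle third 40%, the third at the uphill end (-6.0 kcal/mol to +37.8 kcal/mol) 51%; this step's class, at -58.8 kcal/mol, is of the first third; for related steps textbooks know this direction, the more downhill the earlier the saddle point, as the Hammond postulate. Of every 100 steps of this step's class 0 have the bond in O10-C1's place further along at the saddle point, 81 the one in C3-C7's place, and in 19 the two are level or no call can be made; in this step C3-C7 is the further along. Eight of ten or more of the steps of this step's class keep within 9 points of its median; allow for as much on a next step of the class; less far the more downhill that next step is.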